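The bonds to be made and broken are those of `C[CH:5]([NH:7]C=O)[CH3:2]>>[CH4:2].C/[CH:5]=[N:7]/C=O`: C2-H7 forms, while N7-H7 and C2-C5 break.

The steps of its class are taken from two public data sets and computed anew: those in which the same pattern of bonds between the same elements forms, breaks and changes in order.

What is the reactant? It is a formamide whose nitrogen, N7, carries an isopropyl group. N7 has three partners: the hydrogen H7, the formyl group and C5. C5 is the central carbon of the isopropyl group and bears one hydrogen and two methyl groups. As drawn, these two methyl groups are the same group, and the labels pick out one of them, with its carbon C2, as the one that departs. No atom of the reactant carries a formal charge.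

Which atoms take part, and how are they linked as drawn? There are four: C2, C5, N7 and H7. C5 stands between C2 and N7, and H7 stands on N7. The two atoms that become bonded to each other, C2 and H7, therefore sit on neighbouring atoms, C5 and N7.

What becomes of C2 and H7? C2-C5 breaks and C2-H7 forms in the same step, and C2 leaves with its three original hydrogens and H7 as methane, `C`.

What is new in the other product, `C/[CH:5]=[N:7]/C=O`? C5-N7 rises to a double bond. C5 now bears the other methyl group and its hydrogen, and N7 bears the formyl group as its one substituent, which makes this product an imine.

Which ring belongs to this step? At the saddle point the reacting atoms C2, C5, N7 and H7 form a ring of four atoms. The formyl group sits on N7 in this ring, and the unlabelled methyl group and a hydrogen sit on C5.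

Counted from the minimum at the reactant end of the path: electronic energies, gas phase, geometries from B3LYP-D3(BJ)/def2-SVP throughout. The barrier of this step: 99.4 kcal/mol at B3LYP/def2-SVP; 99.1 kcal/mol at B3LYP-D3(BJ)/def2-SVP; the move, -0.3 kcal/mol. The 175 steps of its class computed alike show 0.0 kcal/mol in the median for that change, eight of ten between -0.5 kcal/mol and +0.6 kcal/mol: this step lies inside that span. A small median move, 0.0 kcal/mol: what counts on a next step of this class computed alike is the allowance, 0.6 kcal/mol around the barrier at B3LYP/def2-SVP with the median added: it held in eight of ten or more of these steps. For this step the sum is 99.4 kcal/mol and the barrier at B3LYP-D3(BJ)/def2-SVP 99.1 kcal/mol: 0.3 kcal/mol apart, within the allowance; with nothing added the two barriers lie 0.3 kcal/mol apart; this step is itself among the 175 steps counted.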